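Let us start with the ring of atoms in which the bonds change, and for that you need the reaction as drawn: `N#C[C:5]1=[CH:7]C[CH:2]=[CH:8]1.C[C:4]#[C:6]C#N>>C[C:4]1=[C:6](C#N)[C@H:7]2C[C@@H:2]1[CH:8]=[C:5]2C#N`. Where do those atoms come from? The molecule `N#C[C:5]1=[CH:7]C[CH:2]=[CH:8]1` is a five-membered ring with a cyano group on C5 and a methylene carbon between C7 and C2. Its partner `C[C:4]#[C:6]C#N` carries a methyl group on C4 and a cyano group on C6, and C6-C4 is its triple bond. At the saddle point the reacting atoms C7, C5, C8, C2, C4 and C6 form a ring of six atoms.

Which bonds have to change? Read the product and you see it: C7-C6 forms, and C2-C4 forms. C7-C5 drops to a single bond, C8-C2 drops to a single bond, and C5-C8 rises to a double bond. C6-C4 is drawn triple on the left and double on the right. As drawn, from left to right, this step is a Diels-Alder reaction with an alkyne as the dienophile.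

Two questions stay open for you. How high is the barrier? And how far does that number differ from one level to the next? The saddle point and the minima on both sides were optimised at B3LYP-D3(BJ)/def2-SVP, and every other level here is a single point on those geometries.

Before any energy, the convention: unless something else is named, barriers are counted from the separated molecules and given in electronic energy, in the gas phase, at B3LYP-D3(BJ)/def2-SVP. For the geometry's own level, the calculation gives a barrier of 15.4 kcal/mol at B3LYP-D3(BJ)/def2-SVP in the gas phase, in electronic energy, above the separated molecules. And the step as a whole? It comes with a reaction energy of -35.4 kcal/mol at B3LYP-D3(BJ)/def2-SVP in the gas phase, in electronic energy, between the separate, relaxed molecules of the two sides.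

Now hold the geometries still and go through the single points. Begin with the one that carries another basis set and the functional name of the geometry's own level, which brings a barrier of 23.2 kcal/mol at B3LYP/6-31G(d)//B3LYP-D3(BJ)/def2-SVP in the gas phase, in electronic energy, above the separated molecules. Beside it stands a reaction energy of -28.3 kcal/mol at B3LYP/6-31G(d)//B3LYP-D3(BJ)/def2-SVP in the gas phase, in electronic energy, between the separate, relaxed molecules of the two sides. With B3LYP-D3(BJ)/def2-SVP as the reference, B3LYP/6-31G(d)//B3LYP-D3(BJ)/def2-SVP gives a barrier, counted from the separated molecules, that is 7.8 kcal/mol higher, in electronic energy in the gas phase.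

Next comes a second functional, on the basis set of the geometry's own level, with a barrier of 13.2 kcal/mol at PBE0-D3(BJ)/def2-SVP//B3LYP-D3(BJ)/def2-SVP in the gas phase, in electronic energy, above the separated molecules. For the whole step you find a reaction energy of -45.5 kcal/mol at PBE0-D3(BJ)/def2-SVP//B3LYP-D3(BJ)/def2-SVP in the gas phase, in electronic energy, between the separate, relaxed molecules of the two sides. With B3LYP-D3(BJ)/def2-SVP as the reference, PBE0-D3(BJ)/def2-SVP//B3LYP-D3(BJ)/def2-SVP gives a barrier, counted from the separated molecules, that is 2.2 kcal/mol lower, in electronic energy in the gas phase.

What does a third functional give on that same basis set? You get a barrier of 19.5 kcal/mol at ωB97X-D/def2-SVP//B3LYP-D3(BJ)/def2-SVP in the gas phase, in electronic energy, above the separated molecules. With it goes a reaction energy of -41.4 kcal/mol at ωB97X-D/def2-SVP//B3LYP-D3(BJ)/def2-SVP in the gas phase, in electronic energy, between the separate, relaxed molecules of the two sides. With B3LYP-D3(BJ)/def2-SVP as the reference, ωB97X-D/def2-SVP//B3LYP-D3(BJ)/def2-SVP gives a barrier, counted from the separated molecules, that is 4.1 kcal/mol higher, in electronic energy in the gas phase.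

Now keep that third functional and take another basis set. The saddle point then stands at a barrier of 22.2 kcal/mol at ωB97X-D/def2-TZVP//B3LYP-D3(BJ)/def2-SVP in the gas phase, in electronic energy, above the separated molecules. The step as a whole has a reaction energy of -35.6 kcal/mol at ωB97X-D/def2-TZVP//B3LYP-D3(BJ)/def2-SVP in the gas phase, in electronic energy, between the separate, relaxed molecules of the two sides. With B3LYP-D3(BJ)/def2-SVP as the reference, ωB97X-D/def2-TZVP//B3LYP-D3(BJ)/def2-SVP gives a barrier, counted from the separated molecules, that is 6.8 kcal/mol higher, in electronic energy in the gas phase.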